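At the reactant end of the path, before any bond has started to change, there is one molecule, and the whole step as drawn is `C[C@:9]1(c2cccc(C#N)c2)[CH2:7][C:1](=O)[O:8]1>>C[C:9](c1cccc(C#N)c1)=[CH2:7].O=[C:1]=[O:8]`. The step drawn here, read from left to right, is a loss of carbon dioxide from a beta-lactone ([2+2] cycloreversion to an alkene). The reactant contains a four-membered ring of three carbons and one oxygen. Going round that ring, C1 is joined to O8, O8 to C9, C9 to C7, and C7 back to C1. C1 is the carbonyl carbon of the cyclic ester: it bears a carbonyl oxygen outside the ring, has O8 as its ester oxygen, and carries no hydrogen. O8 has no substituent beyond its two ring neighbours, C1 and C9. C7 is a methylene group, with two hydrogens and no other substituent, and it stands between the carbonyl carbon C1 and the substituted carbon C9. C9 carries the substituents of this step. A methyl group and a phenyl ring sit on it, and the ring bears a cyano group meta to the point of attachment. With O8 and C7 as its other two neighbours, C9 has no hydrogen, and it is drawn with a defined configuration. The cyano group stands on the phenyl ring, away from the four reacting atoms of the lactone ring, and none of its bonds is among those that change.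

The changes can be read from the two ends of the step. In the ring of the reactant, the two bonds that go lie opposite each other. C7-C1 breaks. C9-O8 breaks. No new pair of atoms becomes bonded. Each of the other two ring bonds stays and changes its order. C7-C9 rises to a double bond. O8-C1 rises to a double bond. The ring therefore comes apart into two molecules. One of them is the alkene `[CH2:7]=[C:9](C)c1cccc(C#N)c1`, in which C7 is the methylene end and C9 still bears the methyl group and the cyanophenyl group. With its double bond in place, C9 no longer has a configuration to show. The other is `O=[C:1]=[O:8]`, which holds C1, O8 and the former carbonyl oxygen.

Energies are electronic, at B3LYP-D3(BJ)/def2-SVP in the gas phase, counted from the minimum at the reactant end of the path; how far a bond has come means the share made of its change in Wiberg bond order between the path's two ends. The barrier comes to 32.4 kcal/mol, the reaction energy to -14.2 kcal/mol. At the saddle point C7-C1 measures 1.71 Å (bond order 0.65) and C9-O8 measures 2.26 Å (bond order 0.15). 58%: so far, on the mean, the two breaking bonds have come at the saddle point; over 142 steps of the class, computed alike, the median is 59%, and the middle eight tenths run from 57% to 60%: this step lies at the lower edge of that span, within a point of its end. Up to a reaction energy of -14.7 kcal/mol, their median, these steps make up the more downhill half, with saddle points at a median of 59%; the other half at 59%: within a point of each other: in this class the two halves do not part; this step is of the less downhill half. Three classes, computed alike and ordered by their median reaction energies, each with that median and, behind it, the median of how far the bonds have come at its saddle points: 1,461 steps of the kind a 1,3-dipolar cycloaddition of a nitrile oxide to an alkene: -34.6 kcal/mol, 26%; this step's own class, 142 steps: -14.7 kcal/mol, 59%; 46 steps of the kind a 1,3-shift of a silyl group from nitrogen to oxygen: +9.2 kcal/mol, 51%. Over the steps of this step's class the bond in C7-C1's place is the further along at the saddle point in 0 of every 100, the one in C9-O8's place in 98; in 2 the two are level or no call can be made; in this step C9-O8 is the further along. A next step of this step's class has 2 points to allow for around the class's median: eight of ten or more of its steps keep within that. At the more reliable ωB97M-V/def2-TZVP the median reaction energy for the 1,3-dipolar cycloaddition of a nitrile oxide to an alkene would be about -45 kcal/mol in place of -34.6 kcal/mol.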